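`COC(=O)[c:5]1[n:11][n:8][cH:7][n:4][n:1]1.CC(C)(C)[C:3]#[CH:9]`

Look at what sits on the reacting atoms. In the six-membered ring, C5 carries the ester group and has N1 and N11 as neighbours. C7, across the ring, carries a hydrogen and has N4 and N8 as neighbours. On the alkyne, C3 carries the tert-butyl group and C9 carries a hydrogen. Here is the step as drawn: `COC(=O)[c:5]1[n:11][n:8][cH:7][n:4][n:1]1.CC(C)(C)[C:3]#[CH:9]>>COC(=O)[C@:5]12[N:11]=[N:8][C@H:7]([N:4]=[N:1]1)[C:3](C(C)(C)C)=[CH:9]2`. You can read off that C5-C9 forms and C7-C3 forms. In the drawn product, N11-N8 and N1-N4 are double bonds, and each links C5 to C7, while C3-C9 has dropped from a triple to a double bond. The step drawn here, read from left to right, is a Diels-Alder reaction of an azine with an alkyne.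

What would you reason from these structures alone? The forecaster reasoned that the ring would act as the diene and would supply the empty orbital. It argued that the ester group would make C5 the most electrophilic ring carbon, but that is mistaken: a π acceptor on one end of a diene makes the far carbon, here C7, the more electrophilic one. It reasoned that the tert-butyl group would place the donating character on C9. The most nucleophilic alkyne carbon should then meet what the forecaster took for the most electrophilic ring carbon, so on that premise C5-C9 should change before C7-C3. The forecaster pictured one event with no intermediate, and it expected no second stage behind the transition state. The transition state should lie at a central position along the path. The forecaster reasoned that a tert-butyl alkyne would have little donating power, and it guessed the height of the barrier from that.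

Now take down one convention: the setting, unless another is named: electronic energy, B3LYP-D3(BJ)/def2-SVP, the gas phase, with a barrier measured from the complex of the two partners. Note also that by bond order is meant the Wiberg bond order in the IAO basis.

Keep your eye on the atom pairs C5 with C9 and C7 with C3. At 26% of the stretch of the path in which the bonds change, the electronic energy at B3LYP-D3(BJ)/def2-SVP in the gas phase is 15.7 kcal/mol above the complex of the two partners, with C5-C9 at 2.35 Å (bond order 0.15), C7-C3 at 2.48 Å (0.13).

Where does the transition state lie? The transition state comes at 43% of the stretch of the path in which the bonds change. The blind forecast that the transition state would be central does not hold: judged by how far the bond changes have come at the transition state, 29% on average (under 40% early, over 60% late), the transition state is early; the per cent of the stretch says where it lies on the way, which is another measure.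

How high is that transition state? The calculation gives a barrier that comes to 20.4 kcal/mol above the complex of the two partners, in electronic energy at ωB97M-V/def2-TZVP//B3LYP-D3(BJ)/def2-SVP in the gas phase. Beside it comes a barrier that comes to 18.3 kcal/mol above the complex of the two partners, in electronic energy at B3LYP-D3(BJ)/def2-SVP in the gas phase. The blind forecast of 18.0 kcal/mol for the barrier in electronic energy above the complex of the two partners at B3LYP-D3(BJ)/def2-SVP in the gas phase turned out 0.3 kcal/mol too low, which counts as a hit.

Do C5-C9 and C7-C3 change together or one after the other? C5-C9 reaches half of its change at 56% of the stretch of the path in which the bonds change. C7-C3 reaches half of its change at 60% of that stretch. On the sequence of the two bonds: the blind forecast that C5-C9 would change before C7-C3 along the path stays open: the calculation does not settle it. As for the shape of the path, the forecast that the path would run in one stage holds: the path has a single stage.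

Now look again at C5-C9 and C7-C3. At 97% of the stretch of the path in which the bonds change, the electronic energy at B3LYP-D3(BJ)/def2-SVP in the gas phase is 25.1 kcal/mol below the complex of the two partners, with C5-C9 at 1.58 Å (bond order 0.96), C7-C3 at 1.61 Å (0.94). The path goes on beyond the point at 97% of that stretch: the energy there is still 12.0 kcal/mol above the minimum at the product end of the path. The calculation finds a reaction energy that comes to -37.1 kcal/mol between the minima at the two ends of the path, in electronic energy at B3LYP-D3(BJ)/def2-SVP in the gas phase.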